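The forecaster saw the drawn structures, the bonds that change, the level and the medium, and it saw no number of the calculation. The step as drawn is `[NH:9]=[CH2:3].[H]/N=N/[CH:5]([C:1]#C)[NH2:7]>>[H]/N=N/[CH:5]=[N:7]/[H].C#[C:1][CH2:3][NH2:9]`. Partner A is `[H]/N=N/[CH:5]([NH2:7])[C:1]#C`, which bears C1, C5, N7 and H7, and partner B is `[CH2:3]=[NH:9]`, which bears C3 and N9.

Which bonds are at stake? C1 leaves C5 and binds to C3, while H7 leaves N7 and binds to N9. C3-C1 and N9-H7 form, C1-C5 and H7-N7 break. C5-N7 rises to a double bond, and C3-N9 drops to a single bond. At the transition state the reacting atoms form a ring of six atoms.

What would a reader of these structures make of the cost? The forecaster reasoned that the cost would lie mainly in moving a carbon atom between two centres. It reasoned that a hydrogen would shift easily through the cyclic arrangement, but that a carbon would have to keep part of both bonds with poor directionality. The forecaster expected the alkynyl group to give the migrating carbon little help. It thought the amino group on C5 would push electron density into C1-C5, and it thought the diazenyl group would accept density from the emerging C5-N7 double bond. The forecaster concluded that these aids would lower the barrier relative to an unassisted alkyl transfer.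

What should the two stretched bonds look like at the transition state? The forecaster reasoned that carbon transfers would pass through stretched geometries, so C3-C1 should be long. It thought the hydrogen motion would be tied to the forming C5-N7 double bond, so H7-N7 should be only moderately stretched.

And where on the path should the transition state stand? The forecaster expected comparable progress in bond making and breaking, so the transition state should sit near the middle of the path.

What distance does the calculation find for C3-C1? The path offers a C3-C1 distance of 1.48 Å at the product end of the path and a C3-C1 distance of 1.89 Å at the transition state. The forecast of 2.15 Å for C3-C1 is 0.26 Å longer than the calculated value.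

And H7-N7? The optimised structures have an H7-N7 distance of 1.03 Å at the reactant end of the path and an H7-N7 distance of 1.41 Å at the transition state. The forecast of 1.25 Å for H7-N7 is 0.16 Å shorter than the calculated value.

What happens in the remaining bonds of the ring, and what moves across the saddle point? The two other bonds stand at an N9-H7 distance of 1.16 Å and a C1-C5 distance of 1.70 Å. The saddle point has a single imaginary frequency of 895i cm-1. H7-N7 makes up 59% of the stretching of the four forming and breaking bonds in the imaginary mode, and N9-H7 makes up 33% of the stretching of the four forming and breaking bonds in the imaginary mode.

How high is the climb? Energies are given in electronic energy at ωB97M-V/def2-TZVP//B3LYP-D3(BJ)/def2-SVP in the gas phase, unless something else is named, and a barrier is counted from the complex of the two partners. Between the two ends of the path the calculation places a reaction energy of -4.0 kcal/mol in electronic energy between the minima at the two ends of the path at ωB97M-V/def2-TZVP//B3LYP-D3(BJ)/def2-SVP in the gas phase. Keeping the structures of the saddle point and of the minima on both sides as B3LYP-D3(BJ)/def2-SVP gave them, the barrier in electronic energy above the complex of the two partners in the gas phase is 46.8 kcal/mol at B3LYP-D3(BJ)/def2-SVP, 54.4 kcal/mol at M06-2X/def2-TZVP and 57.2 kcal/mol at ωB97M-V/def2-TZVP. The blind forecast of 39.0 kcal/mol for the barrier in electronic energy above the complex of the two partners at ωB97M-V/def2-TZVP//B3LYP-D3(BJ)/def2-SVP in the gas phase lies 18.2 kcal/mol under the calculated value.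

How is the climb shared between the partners? The 65.2 kcal/mol of electronic energy to distort partner A, the 13.0 kcal/mol of electronic energy to distort partner B and the electronic interaction energy of -38.1 kcal/mol between them add up to the barrier of 40.1 kcal/mol in electronic energy above the separated molecules at B3LYP-D3(BJ)/def2-SVP in the gas phase. Keep basis-set superposition in mind: with a double-zeta basis, partners that sit close use each other's basis functions, so the complex and the saddle point both come out a few kcal/mol too low relative to the separated molecules.

What do the frontier orbitals say? The gap from the HOMO of partner A to the LUMO of partner B at B3LYP-D3(BJ)/def2-SVP, 6.0 eV, and the gap from the HOMO of partner B to the LUMO of partner A at B3LYP-D3(BJ)/def2-SVP, 6.0 eV, are about the same.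

How much charge crosses between the partners? The bond orders are of Wiberg's kind, in the IAO basis and the charges are IAO charges, at B3LYP-D3(BJ)/def2-SVP. Partner A has taken up 0.04 e of charge at the transition state, and partner B has given up 0.04 e of charge at the transition state.

How far has each bond come at the saddle point? On the side of the bonds that form, the calculation has a bond order of 0.53 for C3-C1 at the transition state and a bond order of 0.57 for N9-H7. On the side of the bonds that break, it has a bond order of 0.72 for C1-C5 and a bond order of 0.34 for H7-N7. C3-C1 has covered 51% of the way to its product bond order, and N9-H7 has covered 62% of the way to its product bond order. H7-N7 has covered 63% of the way to its product bond order, and C1-C5 has covered 29% of the way to its product bond order. The path runs in one stage, and along the path H7-N7 changes before C1-C5. The four forming and breaking bonds have made 51% of their change in bond order on average at the transition state. The blind forecast that the transition state would be central holds: the transition state is central.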